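A phenoxy group and a carbonyl oxygen sit on the carbon next to the ketene unit of the first molecule, and a methyl and a difluoromethyl group sit on the carbonyl carbon of the second: `c1ccc(O[C:9]([CH:10]=[C:6]=[O:4])=[O:8])cc1.C[C:3](C(F)F)=[O:1]>>C[C@:3]1(C(F)F)[O:8][C:9](Oc2ccccc2)=[CH:10][C:6](=[O:4])[O:1]1`. As drawn, from left to right, this step is a [4+2] cycloaddition of an alpha-oxoketene with a carbonyl compound to a 1,3-dioxin-4-one.

What does the first molecule offer? In `c1ccc(O[C:9]([CH:10]=[C:6]=[O:4])=[O:8])cc1`, C9 carries the phenoxy group and a double bond to O8, and a single bond joins it to C10. C10 bears one hydrogen and a double bond to C6, and C6 has a double bond to O4, so the ketene unit runs C10, C6, O4. The chain O8, C9, C10, C6 has four atoms, and its two ends are the atoms that gain new bonds.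

What does the second molecule offer? In `C[C:3](C(F)F)=[O:1]`, C3 is a ketone carbon with a double bond to O1, and its two other substituents are the methyl and the difluoromethyl group. It brings the two atoms C3 and O1 to the reaction.

Which bonds form? Two bonds form: O8-C3 joins the oxygen of the chain to the ketone carbon, and C6-O1 joins the ketene carbon to the ketone oxygen. No bond breaks as drawn.

Which bonds change their order? O8-C9 drops to a single bond, C10-C6 drops to a single bond, and C3-O1 drops to a single bond. C9-C10 rises to a double bond.

What is new in the product? `C[C@@:3]1(C(F)F)[O:1][C:6](=[O:4])[CH:10]=[C:9](Oc2ccccc2)[O:8]1` holds a new six-membered ring. C3 now bears four different groups, two of them ring oxygens, and the drawing gives it one configuration. C9 carries the phenoxy group on its new double bond, and C6 is now a ring carbonyl carbon.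

On geometries from B3LYP-D3(BJ)/def2-SVP throughout: electronic energies in the gas phase, with barriers from the complex of the two partners. Counted from the separated molecules this step's barrier at B3LYP-D3(BJ)/def2-SVP is negative, -0.2 kcal/mol: the two first bind to a complex 8.7 kcal/mol below them, and the saddle point still lies below where they started; so the barriers here count from that complex. The depth of the complex is no sharp number here: in a double-zeta basis close partners borrow each other's basis functions, and that lowers both the complex and the transition state by a few kcal/mol against the separated molecules.

From B3LYP-D3(BJ)/def2-SVP to ωB97M-V/def2-TZVP this step's barrier goes from 8.5 kcal/mol to 10.9 kcal/mol: by +2.4 kcal/mol. That move has a median of +3.2 kcal/mol in its class (248 steps computed alike) and runs from +2.1 kcal/mol to +3.8 kcal/mol in eight of ten: this step lies inside that span. In eight of ten or more of these steps the class's median, added to the barrier at B3LYP-D3(BJ)/def2-SVP, gave the barrier at ωB97M-V/def2-TZVP to within 1.1 kcal/mol: on a next step of the class computed alike allow for that much. This step's own sum, 11.7 kcal/mol, misses its barrier at ωB97M-V/def2-TZVP by 0.8 kcal/mol: within the allowance; without the median added the miss is 2.4 kcal/mol; this step is one of the 248 steps counted.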